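Start with the ring of atoms in which the bonds change, and find it for yourselves in the reaction as drawn: `[CH:5]#[N+:4][NH-:3].O=C1N(C2CC2)C(=O)[CH:2]=[CH:7]1>>O=C1N(C2CC2)C(=O)[C@H:2]2[NH:3][N:4]=[CH:5][C@@H:7]12`. Which atoms are they? At the saddle point the reacting atoms form a ring of five: C5, N4, N3, C2 and C7.

Take the two partners in turn. On the left stands `[CH:5]#[N+:4][NH-:3]`, a short open chain. C5 sits at one end with its one hydrogen and is joined by a triple bond to N4, which carries the formal plus charge. N3 sits at the other end, with one hydrogen and the formal minus charge. Beside it stands `O=C1[CH:7]=[CH:2]C(=O)N1C1CC1`, a five-membered ring of one nitrogen, two carbonyl carbons and the alkene pair C2 and C7, with a cyclopropyl group on the nitrogen. Each alkene carbon bears one hydrogen and one carbonyl carbon.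

What has to happen? You join the two ends of the chain to the two alkene carbons. C5-C7 forms, and N3-C2 forms. Does any bond break? Look at the drawing: none is lost, but C5-N4 drops to a double bond and C7-C2 drops to a single bond.

What do you end up with? You get `O=C1[C@H:2]2[NH:3][N:4]=[CH:5][C@H:7]2C(=O)N1C1CC1`. The old five-membered ring stays, with its two carbonyl groups and its cyclopropyl group untouched. A second five-membered ring, running C2, N3, N4, C5, C7, is fused to it along C7-C2. N3 still bears its hydrogen, and the drawn plus and minus charges are gone. C2 and C7 each bear one hydrogen and are now stereocentres.

No structure was relaxed in a solvent: each number there rests on single points at the gas-phase geometries and is set against the gas phase; energies are electronic, at B3LYP-D3(BJ)/def2-SVP, the barrier counted from the complex of the two partners; 0.5 kcal/mol or less counts as about the same. The calculation gives this step a barrier of 4.9 kcal/mol in the gas phase. The conductor-like model lowers the barrier by 1.5 kcal/mol in acetonitrile and lowers it by 0.8 kcal/mol in toluene. SMD lowers the barrier by 1.2 kcal/mol in acetonitrile and lowers it by 0.6 kcal/mol in toluene. The conductor-like model and SMD lie within 0.5 kcal/mol of each other in the barrier, for each solvent. Charges are IAO charges. The labelled atoms are C5, N4 and N3 of the open chain and the alkene carbons C2 and C7 of the ring: at them C5-C7 and N3-C2 form, C5-N4 drops to a double bond and C7-C2 drops to a single bond. Signs aside, the labelled atoms bear 0.18 e less charge at the transition state than at the reactant end of the path. Take 100 steps computed alike whose labelled atoms bear over 0.10 e less charge, signs aside, at the transition state: acetonitrile in the conductor-like model lowers the barrier in 31 of them, leaves it about the same in 35 and raises it in 34; this step is among the 31 with the lower barrier; in SMD acetonitrile lowers this step's barrier.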